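`C/[N:6]=[C:7](\C)[O:8][c:2]1ccc(C(=O)C(F)(F)F)cc1`

Methyl groups sit on N6 and on C7, and O8 links C7 to C2 of a benzene ring, in the reaction as drawn: `C/[N:6]=[C:7](\C)[O:8][c:2]1ccc(C(=O)C(F)(F)F)cc1>>C[N:6]([C:7](C)=[O:8])[c:2]1ccc(C(=O)C(F)(F)F)cc1`. As drawn, from left to right, this step is a Chapman rearrangement.

The reactant is an aryl imidate that carries no formal charge. N6 bears one methyl group and is joined to C7 by a double bond. C7 bears the second methyl group and a single bond to O8, and O8 has C2 as its other neighbour. The ring is six-membered, and all of its atoms are carbon. The two ring carbons next to C2 carry hydrogen alone. Para to C2 stands a trifluoroacetyl group, a ketone carbonyl whose carbon bears a trifluoromethyl group. This group is drawn the same on both sides of the arrow, and the bonds within it stay as they are. Neither N6 nor O8 bears a hydrogen, and the reaction as drawn has one molecule on each side, with the two being isomers.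

The changes lie among four atoms: C2, N6, C7 and O8. The C2-N6 bond forms and the C2-O8 bond breaks. The O8-C7 bond rises to a double bond, and the C7-N6 bond drops to a single bond. The product, `C[C:7](=[O:8])[N:6](C)[c:2]1ccc(C(=O)C(F)(F)F)cc1`, is a tertiary amide. New in it are the bond from the ring to nitrogen and the carbonyl at C7: N6 now bears the methyl group, the ring and C7, while C7 bears its methyl group, N6 and a doubly bonded O8.

Counted from the reactant at its lowest located minimum; in this class one molecule passes through the saddle point; all at B3LYP-D3(BJ)/def2-SVP, geometries and harmonic frequencies too, as an ideal gas at 298.15 K and 1 atm. The Gibbs free energy of activation is the electronic barrier plus the changes in zero-point energy and thermal enthalpy, plus the entropy term, which is minus the temperature times the change in entropy. In electronic energy 34.4 kcal/mol, in free energy 34.5 kcal/mol: this reaction's correction comes to +0.1 kcal/mol. One molecule keeps its translation and nearly all its rotation: the entropy term alone comes to +1.5 kcal/mol. 127 reactions of the class are counted: their median correction is -1.0 kcal/mol, and four of five run from -1.7 kcal/mol to -0.5 kcal/mol; here it lies over that range. Among these reactions a correction of -1.0 kcal/mol brought the electronic barrier to the one in free energy, within a margin of 0.7 kcal/mol, in at least four cases in five. 34.4 kcal/mol less 1.0 kcal/mol leaves 33.4 kcal/mol; computed: 34.5 kcal/mol; the gap, 1.1 kcal/mol, lies outside the margin.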